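What could the forecaster see? Only the drawn structures, the list of changing bonds, and the question. No length, no bond order, no energy. I put myself in the same seat.

The reactant is `C=[CH:2][CH2:9][CH:3](N)[NH:5]C`. I read it slowly. C2 is a vinyl carbon. It is bonded to the methylene carbon C9. C9 is bonded to C3. C3 bears an amino group and the nitrogen N5, which bears a methyl group. The products are `N[CH:3]=[CH2:9]` and `C=[CH:2][NH:5]C`. So one molecule gives two.

Now the bonds. N5-C2 forms. C9-C2 breaks. C3-N5 breaks. C3-C9 rises to a double bond. I count the reacting atoms: N5, C3, C9, C2. Four atoms, one ring at the transition state. The terminal double bond next to C2 is drawn the same on both sides. I commit to that reading and go on.

What did the forecaster make of it? The forecaster reasoned that an exchange of two sigma bonds in a four-membered array cannot keep all overlaps bonding at once. It reasoned that the small ring is geometrically cramped as well. The barrier was therefore expected to be high. The forecaster thought the amino group on C3 would feed lone-pair density into the growing double bond, and that the methyl group would make N5 a somewhat better nucleophile toward C2. It mistook C2, which is vinylic, for an allylic carbon, and so thought allylic character there would soften the loss of the carbon-carbon bond. These aids were expected to help only a little.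

On the geometry, the forecaster pictured both breaking bonds and the forming bond as roughly equally advanced. The transition state should then be central. The forecaster reasoned that the carbon-nitrogen bond would be stretched from a shorter, polar beginning. It argued that the carbon-carbon bond must give up more bonding before the fragments part, so that bond was expected to be stretched somewhat further than the carbon-nitrogen bond.

That is the forecast. Now the source of the numbers.

The saddle point and the energies are the RGD1 data set's: electronic energies at B3LYP-D3/TZVP in the gas phase, each side as the set optimised it, each molecule on its own. The set assigned the saddle point to this reaction with a trained classifier and reports no path followed from it at a DFT level. Bond orders (Wiberg, IAO basis) and IAO charges are ours, at B3LYP-D3(BJ)/def2-SVP on the set's geometries.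

I look at the four-membered ring. The saddle point shows N5-C2 at 1.54 Å and C9-C2 at 1.65 Å and C3-N5 at 2.03 Å at the transition state. I ask what the bond orders say of the two breaking bonds: the bond order of C9-C2 at the transition state, 0.82, is larger than that of C3-N5, 0.41. The new bond comes with a bond order of 0.86 for N5-C2 at the transition state. The fourth side of the ring comes with a bond order of 1.08 for C3-C9.

How far has each bond changed? On the forming bond: N5-C2 stands at 74% of its change in bond order. On the breaking bonds: C9-C2 stands at 21% of its change in bond order, and C3-N5 stands at 60% of its change in bond order. Side by side: at the transition state, C9-C2 is less advanced than C3-N5. The three bonds are less evenly advanced than the forecaster pictured. Over the set: on average the three forming and breaking bonds stand at 52% of their change in bond order at the transition state. The calculation also gives a synchronicity of 0.70 at the transition state.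

A glance at the charges. The calculation puts -0.30 e on N5 at the transition state and -0.31 e on C9. The other two ring atoms carry 0.01 e on C2 and 0.06 e on C3.

Now the energies. The calculation gives a barrier above the reactant that comes to 72.3 kcal/mol. For the two sides it gives a reaction energy that comes to 13.1 kcal/mol. For the back reaction it gives a reverse barrier of 59.2 kcal/mol above the separate products.

I go item by item. On the position of the saddle point: the blind forecast that the transition state would be central holds: the saddle point is central. On the carbon-nitrogen distance: the blind forecast of 1.95 Å for C3-N5 at the transition state is 0.08 Å shorter than the calculated value and counts as a hit. On the carbon-carbon distance: the forecast of 2.15 Å for C9-C2 is 0.50 Å longer than the calculated value. On the height: the blind forecast of 52.0 kcal/mol for the barrier lies 20.3 kcal/mol under the calculated value.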